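A formyl group and a methyl group share one ring carbon, and an ortho-methoxyphenyl group sits on the ring carbon beside it, in this reaction: `COc1ccccc1[C:5]1=[CH:3][CH:6]=[CH:2][C@@:7]1(C)[CH:9]=O>>COc1ccccc1[C@:5]1([CH:9]=O)[CH:3]=[CH:6][CH:2]=[C:7]1C`. As drawn, from left to right, this step is a [1,5]-sigmatropic shift of an acyl group around a cyclopentadiene ring.

The reactant is a cyclopentadiene: a five-membered carbon ring that holds two double bonds and one saturated carbon. That saturated carbon is C7. It bears the methyl group and the formyl group, whose carbon is C9, and with its two ring neighbours that makes four different groups on a quaternary stereocentre. Going round the ring from C7, the atoms are C2, C6, C3 and C5, and C5 closes back onto C7. C5-C3 and C6-C2 are the double bonds of the reactant, and C3-C6 is the single bond between them. C2, C3 and C6 each carry one hydrogen. C5 carries the aryl group, whose methoxy group stands on the benzene carbon next to the one attached to C5.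

The formyl carbon C9 changes its ring partner from C7 to the neighbouring C5: C9-C7 breaks and C9-C5 forms. C5 and C7 stay bonded to each other, and the formyl group keeps its hydrogen and its oxygen. In the ring, C5-C3 drops to a single bond and C6-C2 drops to a single bond, while C3-C6 rises to a double bond and C7-C2 rises to a double bond.

In the product, `COc1ccccc1[C@:5]1([CH:9]=O)[CH:3]=[CH:6][CH:2]=[C:7]1C`, C5 is the saturated stereocentre, bearing the aryl and formyl groups, and C7 is a doubly bonded ring carbon bearing the methyl group.

Counted from the reactant at its lowest located minimum: electronic energies, gas phase, geometries from B3LYP-D3(BJ)/def2-SVP throughout. 15.9 kcal/mol at M06-2X/def2-TZVP, 16.8 kcal/mol at ωB97M-V/def2-TZVP: this step's barrier moves by +0.9 kcal/mol between the two. Among the 60 steps of its class computed alike the median move is +1.5 kcal/mol; between +1.1 kcal/mol and +1.9 kcal/mol lie eight of ten: this step lies under the lower end of that span. For a next step of this class computed alike: add the class's median to the barrier at M06-2X/def2-TZVP and allow for 0.4 kcal/mol: so near the sum came to the barrier at ωB97M-V/def2-TZVP in eight of ten or more of these steps. Held against this step: the sum, 17.4 kcal/mol, lies 0.6 kcal/mol from the barrier at ωB97M-V/def2-TZVP, 16.8 kcal/mol: outside the allowance.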